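`Br[C:4]#[N+:1][O-:5].O=C[C:7](Br)=[CH2:2]`

Start with the bookkeeping, and take nothing on trust. Two new bonds are needed: C4-C2 forms and O5-C7 forms. No bond of either partner is broken outright. The partners are `Br[C:4]#[N+:1][O-:5]`, a linear chain in which the bromine-bearing C4 is joined to N1 and N1 to the negatively charged O5, and `O=C[C:7](Br)=[CH2:2]`, in which the methylene end C2 is doubly bonded to C7, the carbon that bears both a bromine and the aldehyde group. The product is `O=C[C@@:7]1(Br)[O:5][N:1]=[C:4](Br)[CH2:2]1`. In it C4-N1 drops to a double bond and C2-C7 drops to a single bond. The product ring has five members: C7, O5, N1, C4 and C2. At the transition state the reacting atoms form a ring of five atoms as well, and the aldehyde's carbonyl group is s-cis to the reacting C2-C7 double bond.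

That much the drawings tell. What do they leave open? Where on the path does the top of the barrier lie? How high is it? Do the two new bonds close side by side, or one after the other?

None of these can be asked properly until the yardsticks are fixed. For the bonds, bond orders are Wiberg bond orders in the IAO basis. For the energies, barriers are counted from the complex of the two partners; unless something else is named they are given in electronic energy, in the gas phase, at B3LYP-D3(BJ)/def2-SVP.

Now to the saddle point itself. What has to be known there is how close the methylene end has come to the bromine-bearing carbon of the other partner, how close the oxygen has come to its own target, and what this has cost. In the calculation, at 23% of the stretch of the path in which the bonds change the electronic energy at B3LYP-D3(BJ)/def2-SVP in the gas phase is 8.3 kcal/mol above the complex of the two partners, with C4-C2 at 2.18 Å (bond order 0.30), O5-C7 at 2.54 Å (0.13).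

Is that height to be trusted from one method alone? The path's own value is an 8.3 kcal/mol barrier in electronic energy above the complex of the two partners at B3LYP-D3(BJ)/def2-SVP in the gas phase. A second treatment on the same geometry yields a 12.6 kcal/mol barrier in electronic energy above the complex of the two partners at ωB97M-V/def2-TZVP//B3LYP-D3(BJ)/def2-SVP in the gas phase.

The question of sequence needs a look at the whole stretch, not at one point of it. Followed from end to end, along the path O5-C7 lags behind C4-C2.

What remains is the product end. There the thing to check is whether both contacts have reached the lengths of ordinary ring bonds, and where the energy stands relative to the starting complex. Close to the end, at 97% of the stretch of the path in which the bonds change the electronic energy at B3LYP-D3(BJ)/def2-SVP in the gas phase is 37.9 kcal/mol below the complex of the two partners, with C4-C2 at 1.52 Å (bond order 0.99), O5-C7 at 1.54 Å (0.88).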